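`C=C[N:4]=[N+:1]=[N-:8].C[C:2]1=[CH:3]C1`

Two bonds have to be made in this step: N4-C2 forms and N8-C3 forms. In the azide `C=C[N:4]=[N+:1]=[N-:8]`, N4 carries the vinyl group, N1 is the central nitrogen with the positive formal charge, and N8 is the terminal nitrogen with the negative one. In the cyclopropene `C[C:2]1=[CH:3]C1`, C2 bears the methyl group and C3 bears a hydrogen atom; a methylene carbon joins both to complete a ring of three atoms. The double bond C2-C3 drops to a single bond, and N4-N1 drops to a single bond as well. In the drawn product `C=C[N:4]1[N:1]=[N:8][C@H:3]2C[C@@:2]12C` the formal charges are gone, and the three-membered carbon ring is kept, sharing its C2-C3 edge with the new heterocycle. At the saddle point the reacting atoms N4, N1, N8, C3 and C2 form a ring of five atoms.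

How high does this saddle point lie above the two molecules, and how does the answer depend on the level named with it? An energy needs its convention: the level is B3LYP-D3(BJ)/def2-SVP in the gas phase and the energies are given in electronic energy, unless something else is named; a barrier is counted from the separated molecules. The geometries of the saddle point and of the minima on both sides were optimised at that level only, and every other level enters as a single-point energy on them. The geometry's own level gives a barrier in electronic energy above the separated molecules at B3LYP-D3(BJ)/def2-SVP in the gas phase that comes to 9.5 kcal/mol. For the whole step it yields a reaction energy of -52.9 kcal/mol in electronic energy between the separate, relaxed molecules of the two sides at B3LYP-D3(BJ)/def2-SVP in the gas phase.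

What is the share of the dispersion term? With that term left out, the result is a barrier in electronic energy above the separated molecules at B3LYP/def2-SVP//B3LYP-D3(BJ)/def2-SVP in the gas phase that comes to 15.7 kcal/mol. Stated as a difference, at B3LYP-D3(BJ)/def2-SVP, in electronic energy, the D3(BJ) dispersion term lowers the barrier, counted from the separated molecules, by 6.2 kcal/mol.

The next level keeps the basis set and the dispersion term and exchanges the hybrid functional. It furnishes a barrier in electronic energy above the separated molecules at PBE0-D3(BJ)/def2-SVP//B3LYP-D3(BJ)/def2-SVP in the gas phase that comes to 9.8 kcal/mol. Against the geometry's own level, going from B3LYP-D3(BJ)/def2-SVP to PBE0-D3(BJ)/def2-SVP//B3LYP-D3(BJ)/def2-SVP, in electronic energy in the gas phase, moves the barrier, counted from the separated molecules, by 0.3 kcal/mol, which counts as about the same.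

Two range-separated levels come next, taken one basis set after the other. As for the def2-SVP one, going from B3LYP-D3(BJ)/def2-SVP to ωB97X-D/def2-SVP//B3LYP-D3(BJ)/def2-SVP, in electronic energy in the gas phase, raises the barrier, counted from the separated molecules, by 4.1 kcal/mol. As for the def2-TZVP one, going from B3LYP-D3(BJ)/def2-SVP to ωB97X-D/def2-TZVP//B3LYP-D3(BJ)/def2-SVP, in electronic energy in the gas phase, raises the barrier, counted from the separated molecules, by 7.7 kcal/mol.

One level remains. Here the single points lead to a barrier in electronic energy above the separated molecules at ωB97M-V/def2-TZVP//B3LYP-D3(BJ)/def2-SVP in the gas phase that comes to 15.4 kcal/mol. The step as a whole has a reaction energy of -55.9 kcal/mol in electronic energy between the separate, relaxed molecules of the two sides at ωB97M-V/def2-TZVP//B3LYP-D3(BJ)/def2-SVP in the gas phase. Relative to the starting level, going from B3LYP-D3(BJ)/def2-SVP to ωB97M-V/def2-TZVP//B3LYP-D3(BJ)/def2-SVP, in electronic energy in the gas phase, raises the barrier, counted from the separated molecules, by 5.9 kcal/mol.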